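Start with what the forecaster could see, and what it could not. It saw the drawn structures, the list of bonds that change, and the method to be used. It saw no energy, no length, no bond order. You are in the same position for the next minute, so look at the reactant `C=[C:2]1[C:5](=O)[NH:3][CH:4]1C`. It is a ring of four atoms: C2, C5, N3 and C4. C5 carries the carbonyl oxygen, C2 carries an exocyclic methylene group, C4 carries a methyl group, and N3 carries a hydrogen.

What has to happen? C4-C2 breaks and N3-C5 breaks. These two bonds lie opposite each other in the ring, so the ring splits into two fragments, `[H]/[N:3]=[CH:4]/C` and `C=[C:2]=[C:5]=O`. C4-N3 rises to a double bond in one fragment and C5-C2 rises to a double bond in the other.

Now the reasoning from the structures alone. The forecaster reasoned that this step is a cycloaddition of the two fragments read backwards. It reasoned that in the joining direction the nitrogen would bond to the carbonyl carbon at the start, and that the carbon-carbon bond would close at the end. Read backwards, the carbon-carbon bond should therefore be well stretched at the saddle point, while the amide bond was expected to be stretched only somewhat beyond its normal length. The forecaster thought that the methyl group and the methylene group would both ease that unevenness. On the energy, the forecaster argued that opening a small ring would help, but that a strong amide bond would have to be weakened alongside a carbon-carbon bond. It thought that the cumulated product would not be especially stable, so the climb was expected to be costly. With one bond well stretched and the other partly broken, the forecaster judged that the transition state would stand in the middle of the path.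

How do the two bonds begin? The calculation gives C4-C2 at 1.53 Å at the reactant end of the path and N3-C5 at 1.38 Å. And at the saddle point? There it gives 2.19 Å for C4-C2 and 1.96 Å for N3-C5 at the transition state, with a single imaginary frequency of 625i cm-1. To say how far each bond has gone you need a convention: bond orders are Wiberg bond orders in the IAO basis and charges are IAO charges, at B3LYP-D3(BJ)/def2-SVP. On that scale C4-C2 has covered 66% of the way to its product bond order at the transition state, and N3-C5 has covered 69% of the way to its product bond order. The calculation adds that at the transition state, N3-C5 and C4-C2 are about equally far along.

How high is the climb? One more convention: barriers are counted from the minimum at the reactant end of the path; unless something else is named they are given in electronic energy, in the gas phase, at ωB97M-V/def2-TZVP//B3LYP-D3(BJ)/def2-SVP. The calculation gives a 75.5 kcal/mol barrier in electronic energy above the minimum at the reactant end of the path at ωB97M-V/def2-TZVP//B3LYP-D3(BJ)/def2-SVP in the gas phase. For the whole step it gives a reaction energy of 50.7 kcal/mol in electronic energy between the minima at the two ends of the path at ωB97M-V/def2-TZVP//B3LYP-D3(BJ)/def2-SVP in the gas phase.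

Now go through the guesses one by one. On the carbon-carbon distance: the blind forecast of 2.25 Å for C4-C2 at the transition state came out 0.06 Å too long, which counts as a hit. On the amide bond: the forecast of 1.75 Å for N3-C5 came out 0.21 Å too short. On the place of the saddle point along the path: the blind forecast that the transition state would be central does not hold: the transition state is late. On the energy: the blind forecast of 48.0 kcal/mol for the barrier in electronic energy above the minimum at the reactant end of the path at ωB97M-V/def2-TZVP//B3LYP-D3(BJ)/def2-SVP in the gas phase came out 27.5 kcal/mol too low.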